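Student: What happens, bond by bond, when `C[c:8]1[nH][c:3](=O)[n:5](O)[c:2]1O` contracts to `CC1(/C(O)=N/O)NC1=O`, and how high is the climb?

Let us begin with what the drawings show. The reactant is a ring of five atoms. C8 carries a methyl group and sits between the ring nitrogen that bears a hydrogen and C2. C2 carries a hydroxyl group and is joined to N5, which bears a hydroxyl group of its own. C3 is the carbonyl carbon, held between the two nitrogens. With labels the step is `C[c:8]1[nH][c:3](=O)[n:5](O)[c:2]1O>>C[C:8]1(/[C:2](O)=[N:5]/O)N[C:3]1=O`. In the product C3 is still attached to the nitrogen that bears hydrogen, and that nitrogen is still attached to C8, so a ring of three atoms results once C3-C8 forms. N5-C3 breaks. N5-C2 rises to a double bond, and C2-C8 drops to a single bond. The four reacting atoms C3, N5, C2 and C8 make up a ring of four in the transition state.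

What would one expect from these drawings alone? The forecaster reasoned that the flat, delocalized ring would have to give up its delocalization in exchange for a small lactam ring. It thought that neither the methyl group nor the hydroxyl group could make up for that cost, so it expected a very high barrier. The forecaster judged that the transition state should look like the costly product and would therefore sit late. On the sequence, the forecaster argued that the bond from the carbonyl carbon to the hydroxylated nitrogen would have to loosen before the carbonyl carbon could be captured by the methyl-bearing carbon. It expected that an opened species would collapse onward at once, so the path should run in a single stage.

Now we follow the path, and two conventions are needed. For the energies, unless something else is named, an energy here is an electronic energy at B3LYP-D3(BJ)/def2-SVP in the gas phase, and a barrier is counted from the minimum at the reactant end of the path. For the bonds, by bond order is meant the Wiberg bond order in the IAO basis, by charge the IAO charge.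

Look at the carbonyl carbon midway, where it stands between its old partner and its new one: at 49% of the stretch of the path in which the bonds change the electronic energy at B3LYP-D3(BJ)/def2-SVP in the gas phase is 62.8 kcal/mol above the minimum at the reactant end of the path, with C3-C8 at 2.21 Å (bond order 0.11), N5-C3 at 2.16 Å (0.36). Where on this stretch does the top of the climb come? The calculation finds that the transition state comes at 65% of the stretch of the path in which the bonds change. On its position, the blind forecast that the transition state would be late does not hold: judged by how far the bond changes have come, the transition state is central.

How high is that top? The calculation gives a barrier of 68.2 kcal/mol in electronic energy above the minimum at the reactant end of the path at B3LYP-D3(BJ)/def2-SVP in the gas phase. On the same geometries the second method gives a barrier of 69.9 kcal/mol in electronic energy above the minimum at the reactant end of the path at ωB97M-V/def2-TZVP//B3LYP-D3(BJ)/def2-SVP in the gas phase. On the height, the blind forecast of 55.0 kcal/mol for the barrier in electronic energy above the minimum at the reactant end of the path at B3LYP-D3(BJ)/def2-SVP in the gas phase came out 13.2 kcal/mol too low.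

Do the two bonds at the carbonyl carbon change jointly or in turn? On the sequence, the blind forecast that N5-C3 would change before C3-C8 along the path holds: along the path N5-C3 changes before C3-C8.

What remains is the product end, where the thing to look at is the small ring and the distance to the departed nitrogen: at 100% of the stretch of the path in which the bonds change the electronic energy at B3LYP-D3(BJ)/def2-SVP in the gas phase is 49.4 kcal/mol above the minimum at the reactant end of the path, with C3-C8 at 1.61 Å (bond order 0.79), N5-C3 at 2.51 Å (0.04). On the shape of the whole path, the blind forecast that the path would run in one stage holds: the path has a single stage.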